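`C[Si](C)(C)c1cc[n:7]cc1.C#C[CH2:4][Br:9]`

Trust nothing until the drawing has been read. N7 is the ring nitrogen of `C[Si](C)(C)c1cc[n:7]cc1`. The trimethylsilyl group sits on the ring carbon across from N7, and the two ring carbons next to N7 bear only hydrogen. In `C#C[CH2:4][Br:9]`, C4 is a methylene carbon between the alkyne and Br9. Drawn in full, the reaction is `C[Si](C)(C)c1cc[n:7]cc1.C#C[CH2:4][Br:9]>>C#C[CH2:4][n+:7]1ccc([Si](C)(C)C)cc1.[Br-:9]`. N7-C4 forms and C4-Br9 breaks, which leaves the ring nitrogen positively charged and Br9 as a bromide ion. The step drawn here, read from left to right, is a Menshutkin-type alkylation of an azine at nitrogen by an alkyl halide.

What should one expect from that drawing alone? The forecaster reasoned that the trimethylsilyl group would leave the lone pair of N7 a little more available. It argued that the alkyne beside C4 and the open space around C4 should make the attack of N7 easy. It also thought that a polar medium should ease the separation of charge and keep the barrier from being steep. The forecaster reasoned that the nitrogen must come in while the bromine has yet to leave, so N7-C4 should change before C4-Br9. The forecaster judged that neutral reactants going to an ion pair should place the transition state centrally. It expected one smooth run from a single transition state to the ion pair, with no intermediate between.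

Each of these claims now needs testing. Any number needs a footing: energies are given in electronic energy at B3LYP-D3(BJ)/ma-def2-SVP (with p functions on hydrogen) in a conductor-like polarizable continuum model of acetonitrile, unless something else is named, and a barrier is counted from the complex of the two partners; the geometries were optimised in that medium too. By bond order is meant the Wiberg bond order in the IAO basis.

Where on the path does the transition state stand? The transition state lies at 41% of the stretch of the path in which the bonds change. The blind forecast that the transition state would be central does not hold: judged by how far the bond changes have come at the transition state, 39% on average (under 40% early, over 60% late), the transition state is early; the per cent of the stretch says where it lies on the way, which is another measure.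

How high is that point above the complex? The calculation arrives at a barrier in electronic energy above the complex of the two partners at ωB97M-V/def2-TZVP//B3LYP-D3(BJ)/ma-def2-SVP (with p functions on hydrogen) in a conductor-like polarizable continuum model of acetonitrile that comes to 16.9 kcal/mol. The path's own figure is a barrier in electronic energy above the complex of the two partners at B3LYP-D3(BJ)/ma-def2-SVP (with p functions on hydrogen) in a conductor-like polarizable continuum model of acetonitrile that comes to 9.5 kcal/mol. The blind forecast of 20.0 kcal/mol for the barrier in electronic energy above the complex of the two partners at B3LYP-D3(BJ)/ma-def2-SVP (with p functions on hydrogen) in a conductor-like polarizable continuum model of acetonitrile came out 10.5 kcal/mol too high.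

Take C4 next: how firmly is it held by N7 and by Br9 beyond the top? 49% into the stretch of the path in which the bonds change, the electronic energy at B3LYP-D3(BJ)/ma-def2-SVP (with p functions on hydrogen) in a conductor-like polarizable continuum model of acetonitrile stands at 9.1 kcal/mol above the complex of the two partners; N7-C4 is 2.17 Å long (bond order 0.35), C4-Br9 is 2.56 Å long (0.38). As to sequence, the blind forecast that N7-C4 would change before C4-Br9 along the path has the numbers leaning against it: they put the breaking of C4-Br9 ahead in bond order, though not by enough on every measure for a firm call.

Does Br9 still hold on to C4 further down the path? 97% into the stretch of the path in which the bonds change, the electronic energy at B3LYP-D3(BJ)/ma-def2-SVP (with p functions on hydrogen) in a conductor-like polarizable continuum model of acetonitrile stands at 12.5 kcal/mol below the complex of the two partners; N7-C4 is 1.64 Å long (bond order 0.84), C4-Br9 is 3.03 Å long (0.04). At 97% of that stretch the path is not yet at its end: the energy there lies 12.8 kcal/mol above the minimum at the product end of the path. The calculation gives a reaction energy of -25.3 kcal/mol in electronic energy between the minima at the two ends of the path at B3LYP-D3(BJ)/ma-def2-SVP (with p functions on hydrogen) in a conductor-like polarizable continuum model of acetonitrile. The blind forecast that the path would run in one stage holds: the path runs in one stage.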